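I begin with the drawn structure: `O=[C:1](O)[C@H:6]1[CH2:2][C@@H:4]([C:7](=O)Nc2cc(Cl)cc(Cl)c2)[CH2:8][CH2:3][CH2:5]1`. A neural network potential named OrbMol v2 provided the energies and geometries. I enter at the aromatic end. A benzene ring carries chlorine at both meta positions. Its remaining substituent is an amide nitrogen. That nitrogen bonds to the carbonyl carbon C7. C7 bonds to C4, and there I step onto the saturated ring. I follow it along C4-C8-C3-C5-C6-C2 and back to C4. C8, C3 and C5 are bare methylene carbons. C2 is a methylene too, and it stands between the substituted carbons. C6 holds C1, the carbon of a carboxylic acid, and that is the far end of the molecule. The drawing fixes the configuration at C4 and at C6. Start and end are drawn alike, with every bond kept. What happens here is a cyclohexane ring moving out of its chair. The amide arm and the acid ride on that ring.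

The drawing leaves me some questions. Which chair is the start? Do both substituents point outward, or does one lie over the ring? What shape does the ring reach? Does the puckering deepen along the way? How much does the saddle cost? Does the final form lie above the start?

I take the start first. The chair is the one in which C1 on C6 is equatorial and C7 on C4 is equatorial. Now the path. The two minima are a chair and a twist-boat. The ring's puckering amplitude is 0.58 Å in the chair, 0.59 Å in the transition state and 0.79 Å in the twist-boat. The scale is gas-phase electronic energy, from the starting form, unless noted. Along the path I reach a saddle point 11.0 kcal/mol above the start in electronic energy, and the thermal correction gives a barrier of 11.0 kcal/mol in free energy at 298 K, Grimme's treatment of low modes. The path was traced from a single starting conformer. Now the end of the path. Counted from the start, the final form is 5.3 kcal/mol higher in electronic energy. From these numbers I also take a return barrier of 5.7 kcal/mol in electronic energy. The potential imitates ωB97M-V in def2-TZVPD. In free energy at 298 K, the end minus the start is 5.5 kcal/mol. I stop the walk here, with the ring in its final shape. Other ways out of this chair, and the other chair, were not computed.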